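This case begins at the reactant end of the path, with the reaction as drawn: `COC(=O)[N:5]=[N+:1]=[N-:3].CCC[CH:8]=[CH2:7]>>CCC[C@@H:8]1[N:3]=[N:1][N:5](C(=O)OC)[CH2:7]1`. The step drawn here, read from left to right, is a 1,3-dipolar cycloaddition of an azide to an alkene. On the left stand two partners. One is a chain of three nitrogen atoms, N5, N1 and N3; N5 carries a methoxycarbonyl group, N1 bears a formal positive charge and N3 a formal negative charge. In the other, C7 is a methylene end joined by a double bond to C8, and C8 carries a propyl chain. On the right, the drawing shows N5 bonded to C7 and N3 bonded to C8, so a ring closes that holds N5, N1, N3, C8 and C7. That ring has five atoms, and the methoxycarbonyl group stays on N5 while the propyl chain stays on C8. The ring carbon C8 is a stereocentre as drawn. Two bonds form, N5-C7 and N3-C8. N5-N1 drops to a single bond, and C7-C8 drops to a single bond. The same labels serve all the way along the path, and the discussion keeps to the atoms that carry them. Read from these drawings, what stays open is how the energy and the two forming bonds behave along the path.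

Two conventions carry through what comes next. Unless something else is named, barriers are counted from the complex of the two partners and given in electronic energy, in the gas phase, at B3LYP-D3(BJ)/def2-SVP. Bond orders are Wiberg bond orders in the IAO basis.

What separates N5 from C7, and N3 from C8, near the start of the stretch in which the bonds change? 1% into the stretch of the path in which the bonds change, the electronic energy at B3LYP-D3(BJ)/def2-SVP in the gas phase stands at 11.5 kcal/mol above the complex of the two partners; N5-C7 is 2.53 Å long (bond order 0.05), N3-C8 is 2.70 Å long (0.05).

Where along that stretch does the transition state lie? The transition state lies at 46% of the stretch of the path in which the bonds change. How high does the energy stand at that saddle point? In the calculation, that saddle point carries a barrier of 19.2 kcal/mol in electronic energy above the complex of the two partners at B3LYP-D3(BJ)/def2-SVP in the gas phase. A second method of calculation gives a barrier of 24.8 kcal/mol in electronic energy above the complex of the two partners at ωB97M-V/def2-TZVP//B3LYP-D3(BJ)/def2-SVP in the gas phase. How far have the two forming bonds come at that saddle point? Early or late is judged here by the bond orders: on average the two forming bonds have come 34% of their way at the transition state (early under 40%, late over 60%), which makes it early; the place on the way, in per cent of the stretch, is a second measure. Along the path the bonds change in one stage.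

Past the transition state, what lengths and bond orders do N5-C7 and N3-C8 show? 76% into the stretch of the path in which the bonds change, the electronic energy at B3LYP-D3(BJ)/def2-SVP in the gas phase stands at 8.5 kcal/mol above the complex of the two partners; N5-C7 is 1.86 Å long (bond order 0.68), N3-C8 is 1.79 Å long (0.75). The path goes on beyond the point at 76% of that stretch: the energy there is still 32.6 kcal/mol above the minimum at the product end of the path. For the step as a whole, the calculation finds a -24.1 kcal/mol reaction energy in electronic energy between the minima at the two ends of the path at B3LYP-D3(BJ)/def2-SVP in the gas phase.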